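`C[C:5]#[CH:4].c1cncc([S:9][OH:6])c1`

C5-H6 and C4-S9 have to be made and O6-H6 has to be broken in `C[C:5]#[CH:4].c1cncc([S:9][OH:6])c1>>C/[CH:5]=[CH:4]/[S@@:9](c1cccnc1)=[O:6]`. As drawn, from left to right, this step is a syn addition of a sulfenic acid to an alkyne over five centres, giving the vinyl sulfoxide. The alkyne `[CH:4]#[C:5]C` is propyne: its terminal carbon C4 bears one hydrogen, and its inner carbon C5 bears a methyl group. The sulfenic acid `[OH:6][S:9]c1cccnc1` carries its sulfur on a pyridine ring, at a carbon separated from the ring nitrogen by one further ring carbon. S9 is bonded to that ring carbon and to O6, and O6 carries H6, the hydrogen that ends up on C5. C5-C4, a triple bond in the alkyne, is a double bond in the product. New in `C/[CH:5]=[CH:4]/[S@:9](=[O:6])c1cccnc1` are C5-H6 and C4-S9, and S9 now bears O6 as a doubly bonded oxygen, with the ring and C4 as its other partners. As drawn, the methyl group and S9 stand on opposite sides of the double bond. Barriers from the separated molecules, in electronic energy, in the gas phase, on geometries optimised at B3LYP-D3(BJ)/def2-SVP. 18.6 kcal/mol at M06-2X/def2-TZVP, 17.6 kcal/mol at ωB97M-V/def2-TZVP: this step's barrier moves by -1.0 kcal/mol between the two. For that change the class's median is -0.6 kcal/mol over 338 steps computed alike; eight of ten lie between -1.1 kcal/mol and -0.3 kcal/mol; this step lies inside that span. What carries over to a next step computed alike is the barrier at M06-2X/def2-TZVP plus the class's median, with an allowance of 0.5 kcal/mol, as an estimate of the barrier at ωB97M-V/def2-TZVP: in the class itself that held for eight of ten or more of the steps. Left as it stands, this step's 18.6 kcal/mol at M06-2X/def2-TZVP lies 1.0 kcal/mol from its barrier at ωB97M-V/def2-TZVP; the sum with the median is 18.0 kcal/mol, 0.4 kcal/mol the distance left: within the allowance. This step belongs to the 338 steps counted.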